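`[N-:2]=[N+:3]=[O:8].CC(=O)OC[CH:1]=[C:7](C)C>>CC(=O)OC[C@H:1]1[N:2]=[N:3][O:8][C:7]1(C)C`

`[N-:2]=[N+:3]=[O:8].C[C:7](C)=[CH:1]C=O>>C[C:7]1(C)[O:8][N:3]=[N:2][C@H:1]1C=O`

The two reactions drawn here belong to one class: read from left to right, each is a 1,3-dipolar cycloaddition of nitrous oxide to an alkene.

One change separates the two drawings: the group on C1 is acetoxymethyl in the acetoxymethyl member and formyl in the formyl member. Everything else in the starting materials is shared. One partner in each is nitrous oxide, a chain of three atoms, N2, N3 and O8, with N3 in the middle carrying the formal plus charge and N2 at the end carrying the formal minus charge. The other partner is an alkene with the double bond C7-C1. C7 carries two methyl groups; C1 carries one hydrogen and the varied group.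

In the acetoxymethyl member the alkene is also an ester: C1 is joined to a methylene carbon, and that carbon holds the single-bonded oxygen of an acetate. In the formyl member the alkene is also an aldehyde: C1 is joined straight to the carbonyl carbon. Either way the group sits on C1, an atom that gains a bond.

Two bonds form in each reaction: O8-C7 and N2-C1. C7-C1 drops to a single bond, and O8-N3 drops to a single bond. The drawing has no bond that breaks outright. Each product is a five-membered ring of C1, N2, N3, O8 and C7, with N2 and N3 doubly bonded. C1 is a stereocentre there, drawn with one configuration.

All barriers here are electronic energies from one level, B3LYP-D3(BJ)/def2-SVP; two barriers that lie 1.0 kcal/mol or less apart count as too close to call; the energies in both media rest on the geometries optimised in the gas phase; the zero of both barriers is the separated molecules.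

For the acetoxymethyl member the barrier in the gas phase is 23.4 kcal/mol, for the formyl member it is 24.4 kcal/mol: 1.0 kcal/mol apart, and so too close to call.

In a conductor-like polarizable continuum model of acetonitrile, the acetoxymethyl member has a barrier of 22.7 kcal/mol and the formyl member one of 25.1 kcal/mol, a gap of 2.4 kcal/mol with the acetoxymethyl member as the lower.

Between the gas phase and the conductor-like model of acetonitrile the two barriers move by -0.7 kcal/mol (the acetoxymethyl member) and +0.7 kcal/mol (the formyl member); with its sign, as the formyl member's barrier less the acetoxymethyl member's, the gap reads +1.0 kcal/mol and then +2.4 kcal/mol: a move of 1.4 kcal/mol.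

With 214 pairs of 201 reactions of this class counted, by size, the median move is 0.4 kcal/mol for a barrier and 0.5 kcal/mol for a gap, and eight gaps of ten move by 1.0 kcal/mol or less; the order that is called in the gas phase, in 120 pairs, stands in the conductor-like model of acetonitrile in 108, is turned round in none and is too close to call in 12; the count takes in this pair too.

Should a further pair of this class come up, the gap in the gas phase stands for the gap in the conductor-like model of acetonitrile, give or take 1.0 kcal/mol in eight cases of ten; a barrier's own median move, 0.4 kcal/mol, does not exceed a gap's 0.5 kcal/mol; none of these numbers says how accurate the continuum model is.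

Here the gap moves by 1.4 kcal/mol, which is beyond the allowance of 1.0 kcal/mol; in the gas phase the two are too close to call; in the conductor-like model of acetonitrile the acetoxymethyl member has the lower barrier.

How often such an estimate holds was counted on some computed cases of the class; for further cases it may hold less often.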